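`C[C:7](Cl)=[C:8]=O.COC(=O)OC[CH:4]=[O:6]>>COC(=O)OC[C@@H:4]1[C@:7](C)(Cl)[C:8](=O)[O:6]1`

`C[C:7](F)=[C:8]=O.COC(=O)OC[CH:4]=[O:6]>>COC(=O)OC[C@H:4]1[C@@:7](C)(F)[C:8](=O)[O:6]1`

The pair shown is made of two reactions of a single class: from left to right as drawn, a [2+2] cycloaddition of a ketene with a carbonyl compound to a beta-lactone each time.

The single change between the two structures stands at C7: the chlorine atom of the chloro member is a fluorine atom in the fluoro member. The left-hand side of each reaction holds two molecules. One is the ketene, in which C7 carries a methyl group and the halogen and is double-bonded to C8, which is in turn double-bonded to its oxygen. The other is the aldehyde, whose carbon C4 is double-bonded to O6 and carries a methylene group linked through oxygen to a methyl carbonate. The right-hand side holds one molecule, a beta-lactone with a four-membered ring of three carbons and one oxygen. Two bonds are new there, C7-C4 and C8-O6, and they close the ring through C4, C7, C8 and O6. C7-C8 drops to a single bond, and C4-O6 drops to a single bond; both pairs of atoms remain bonded, so no bond is gone. The halogen is on C7 on both sides, an atom whose bonds change: on the left-hand side C7 is a ketene carbon, and on the right-hand side it is a ring carbon bonded to C4 and C8.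

Reaction energies are ranked with their signs, the more negative being the lower, and not ranked at 1.0 kcal/mol or less apart; the same structures, those optimised at B3LYP-D3(BJ)/def2-SVP, are used at both levels; neither the kind of energy nor the medium changes: each number is an electronic reaction energy in the gas phase; a reaction energy is, for both members, the difference between the separate, relaxed molecules of the two sides, left-hand side subtracted from right-hand side. The chloro member has a reaction energy of -39.8 kcal/mol at B3LYP-D3(BJ)/def2-SVP, the fluoro member one of -46.7 kcal/mol: the fluoro member is lower in reaction energy by 6.9 kcal/mol. The reaction energies at ωB97M-V/def2-TZVP are -40.6 kcal/mol (the chloro member) and -47.4 kcal/mol (the fluoro member), so that the fluoro member lies 6.8 kcal/mol lower. The fluoro member's reaction energy less the chloro member's equals the energy of an exchange on paper, in which the fluoro member's reaction runs forwards and the chloro member's backwards. The shifts from B3LYP-D3(BJ)/def2-SVP to ωB97M-V/def2-TZVP are -0.8 kcal/mol (the chloro member) and -0.7 kcal/mol (the fluoro member); the difference was -6.9 kcal/mol and becomes -6.8 kcal/mol: a change of 0.1 kcal/mol. Within the class (461 counted pairs from 357 reactions), the median shift of a reaction energy is 0.8 kcal/mol in size, the median change of a difference 0.4 kcal/mol; eight in ten differences change by 0.9 kcal/mol or less; a lower member can be named at B3LYP-D3(BJ)/def2-SVP in 393 pairs: at ωB97M-V/def2-TZVP the same member is lower in 382, the other in none, and the call is too close in 11; this pair was itself counted. If the pair is a new one of this class, the difference at B3LYP-D3(BJ)/def2-SVP serves as the estimate at ωB97M-V/def2-TZVP, to within 0.9 kcal/mol eight times out of ten; the ranking is kept in 382 of 393 ranked pairs; single reaction energies are shifted at least twice as much, 0.8 kcal/mol against 0.4 kcal/mol in the median; the accuracy of either level is not what these counts test. Carried over unchanged, this pair's difference would be off by 0.1 kcal/mol, within the 0.9 kcal/mol allowed; at B3LYP-D3(BJ)/def2-SVP as at ωB97M-V/def2-TZVP, the lower reaction energy belongs to the fluoro member.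

How often such an estimate holds was counted on some computed cases of the class; for further cases it may hold less often.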